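In `FC(F)(F)[C:3]#[N+:1][CH-:7]/[CH:5]=[CH:6]\[CH3:4]>>FC(F)(F)/[CH:3]=[N:1]/[CH:7]=[CH:5]\[CH:6]=[CH2:4]`, the H4-C3 bond forms and the H4-C4 bond breaks. As drawn, from left to right, this step is a [1,6] shift of hydrogen from a methyl group, cis to the dipole on the far carbon of the vinyl group, to the nitrile carbon of a C-vinyl nitrile ylide, giving a 2-azatriene.

What else has to change along the chain between these two atoms? H4 starts on the methyl carbon C4 and ends on C3, the carbon that bears the trifluoromethyl group. In the drawn product, C4 is a methylene end: C4-C6 rises to a double bond, C6-C5 drops to a single bond, C5-C7 rises to a double bond, and N1-C3 drops from a triple to a double bond. The formal charges of the drawn reactant, plus on N1 and minus on C7, are gone in the product.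

How high is the saddle point on this path? The saddle point and the minima on both sides were optimised at B3LYP-D3(BJ)/def2-SVP, and every other level here is a single point on those structures. Unless something else is named, an energy here is an electronic energy at B3LYP-D3(BJ)/def2-SVP in the gas phase and a barrier is counted from the reactant at its lowest located minimum. The calculation gives the step a 13.2 kcal/mol barrier at B3LYP-D3(BJ)/def2-SVP in the gas phase, in electronic energy, above the reactant at its lowest located minimum. From one end of the path to the other, it comes with a -24.4 kcal/mol reaction energy at B3LYP-D3(BJ)/def2-SVP in the gas phase, in electronic energy, between the reactant and the product, each at its lowest located minimum.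

What becomes of these numbers when the functional stays and the basis set is exchanged? That single point yields a 13.8 kcal/mol barrier at B3LYP-D3(BJ)/6-31G(d)//B3LYP-D3(BJ)/def2-SVP in the gas phase, in electronic energy, above the reactant at its lowest located minimum. For the whole step it yields a -25.3 kcal/mol reaction energy at B3LYP-D3(BJ)/6-31G(d)//B3LYP-D3(BJ)/def2-SVP in the gas phase, in electronic energy, between the reactant and the product, each at its lowest located minimum. From B3LYP-D3(BJ)/def2-SVP to B3LYP-D3(BJ)/6-31G(d)//B3LYP-D3(BJ)/def2-SVP the barrier, counted from the reactant at its lowest located minimum, moves by 0.6 kcal/mol: the two values count as about the same; both barriers are in electronic energy in the gas phase.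

And when the basis set of the optimisation stays and the functional is exchanged? Two further single points answer this. One of them returns an 11.9 kcal/mol barrier at PBE0-D3(BJ)/def2-SVP//B3LYP-D3(BJ)/def2-SVP in the gas phase, in electronic energy, above the reactant at its lowest located minimum. Its figure for the whole step is a -24.2 kcal/mol reaction energy at PBE0-D3(BJ)/def2-SVP//B3LYP-D3(BJ)/def2-SVP in the gas phase, in electronic energy, between the reactant and the product, each at its lowest located minimum. From B3LYP-D3(BJ)/def2-SVP to PBE0-D3(BJ)/def2-SVP//B3LYP-D3(BJ)/def2-SVP the barrier, counted from the reactant at its lowest located minimum, falls by 1.3 kcal/mol; both barriers are in electronic energy in the gas phase.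

The other returns a 14.1 kcal/mol barrier at ωB97X-D/def2-SVP//B3LYP-D3(BJ)/def2-SVP in the gas phase, in electronic energy, above the reactant at its lowest located minimum. Its figure for the whole step is a -25.5 kcal/mol reaction energy at ωB97X-D/def2-SVP//B3LYP-D3(BJ)/def2-SVP in the gas phase, in electronic energy, between the reactant and the product, each at its lowest located minimum. From B3LYP-D3(BJ)/def2-SVP to ωB97X-D/def2-SVP//B3LYP-D3(BJ)/def2-SVP the barrier, counted from the reactant at its lowest located minimum, moves by 0.9 kcal/mol: the two values count as about the same; both barriers are in electronic energy in the gas phase.

One level remains, and it exchanges functional and basis set in one move. What does the saddle point come to there? This single point delivers a 17.6 kcal/mol barrier at M06-2X/def2-TZVP//B3LYP-D3(BJ)/def2-SVP in the gas phase, in electronic energy, above the reactant at its lowest located minimum. For the whole step it delivers a -26.6 kcal/mol reaction energy at M06-2X/def2-TZVP//B3LYP-D3(BJ)/def2-SVP in the gas phase, in electronic energy, between the reactant and the product, each at its lowest located minimum. From B3LYP-D3(BJ)/def2-SVP to M06-2X/def2-TZVP//B3LYP-D3(BJ)/def2-SVP the barrier, counted from the reactant at its lowest located minimum, rises by 4.4 kcal/mol; both barriers are in electronic energy in the gas phase.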